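Which groups sit on the reacting atoms of `CN1CCC(=NOCC[C:9]#[CH:6])CC1.c1cc(F)ccc1C[N:1]=[N+:5]=[N-:4]>>O(N=C1CCN(CC1)C)CC[c:9]1[cH:6][n:1]([n:5][n:4]1)Cc1ccc(cc1)F`? In the substrate, C6 is the terminal alkyne carbon and bears one hydrogen. C9, its triple-bonded neighbour, bears a chain of two methylene groups that runs to the oxygen of the oxime ether. In the fluorobenzyl azide, N1 bears the benzylic methylene group, N5 is the central nitrogen with a positive formal charge, and N4 is the terminal nitrogen with a negative formal charge.

Which bonds must form? Two bonds form, C6-N1 and C9-N4. The product carries a five-membered ring of two carbons and three nitrogens. The reaction is a cycloaddition of an azide to a terminal alkyne that gives the 1,4-triazole.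

What would one expect from these structures? The forecaster had the structures, the changing bonds, the method and the questions, but no number. The forecaster reasoned that neither partner was electronically activated. It expected the azide to bend strongly and the alkyne to distort from linearity before much bonding was repaid. It judged that this cost should govern the height of the barrier. The forecaster reasoned that the two forming bonds should differ in length. It expected C6-N1 to be the shorter bond, because N1 should carry the greater share of bonding and C6 bore only hydrogen. It expected C9-N4 to be the longer one, because the alkyl-bearing carbon should be more hindered. Energies and coordinates were obtained with a neural network potential, OrbMol v2. The potential imitates ωB97M-V/def2-TZVPD. Geometries and energies both include a correction from a small network trained on related steps at the potential's target DFT level.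

How long are the forming bonds at the transition state? The computed structure has a C6-N1 separation of 2.15 Å and C9-N4 at 2.14 Å at the saddle. The guess of 2.12 Å for C6-N1 ended up 0.03 Å too short. The guess of 2.24 Å for C9-N4 turned out 0.10 Å too long.

GFN2-xTB provided charges and Wiberg bond orders. How far have the bonds changed at the saddle point? The forming bonds show C6-N1 with a bond order of 0.25 at the saddle and C9-N4 with a bond order of 0.27. The same structure has C6-C9 with a bond order of 2.58, N1-N5 with a bond order of 1.46 and N5-N4 with a bond order of 2.08.

Which partner gives electrons? The substrate has given up electron density at the saddle point, and the fluorobenzyl azide has taken up electron density at the saddle point.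

What do the two new bonds look like in the product? There the calculation returns a C6-N1 separation of 1.35 Å at the product end of the path and a C9-N4 distance of 1.36 Å at the path's product end.

How high is the barrier? Barriers are counted from the isolated molecules, as gas-phase electronic energy. For this step the computation returns a 19.4 kcal/mol barrier. The blind guess of 19.5 kcal/mol for the barrier was 0.1 kcal/mol too high. The barrier rests on one initial conformer.

Where does the step finish? The drawn reaction comes with a -75.3 kcal/mol reaction energy between the separated, relaxed molecules of the two sides.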